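`C/[N+:2]([CH2-:7])=[CH:9]/C.C[C:1]#[C:8]CO>>C[N:2]1[CH2:7][C:1](C)=[C:8](CO)[C@@H:9]1C`

`C=C/[CH:9]=[N+:2](/C)[CH2-:7].C[C:1]#[C:8]CO>>C=C[C@@H:9]1[N:2](C)[CH2:7][C:1](C)=[C:8]1CO`

One class holds both reactions shown: taken from left to right as drawn, either one is a 1,3-dipolar cycloaddition of an azomethine ylide to an alkyne.

The single change between the two structures is the group on C9: a methyl group in the methyl member, a vinyl group in the vinyl member. On the left-hand side of each reaction stand two molecules. One is an azomethine ylide in which N2 carries a methyl group and a formal positive charge, is double-bonded to C9 and is bonded to C7, a methylene end with a formal negative charge. The other is an alkyne whose triple bond joins C1, bearing a methyl group, to C8, bearing a hydroxymethyl group. On the right-hand side of each stands one uncharged molecule with a five-membered ring of N2, C7, C1, C8 and C9. The bonds C9-C8 and C7-C1 are new there, and none is gone. C9-N2 drops to a single bond, and C8-C1 drops to a double bond. In both members the changed group sits directly on C9, an atom whose bonds change: on the left-hand side C9 is the doubly bonded carbon of the ylide, and on the right-hand side C9 is a ring carbon bonded to N2 and C8.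

Right-hand side less left-hand side, taken between the separate, relaxed molecules of the two sides: that is either member's reaction energy; neither the level nor the medium changes: each number is a reaction energy at B3LYP-D3(BJ)/def2-SVP in the gas phase; reaction energies are ranked with their signs, the more negative being the lower, and not ranked at 1.0 kcal/mol or less apart; neither kind of energy has structures of its own: structures and harmonic frequencies are those of B3LYP-D3(BJ)/def2-SVP; zero-point correction means adding, for each molecule, the energy that its harmonic vibrations keep at absolute zero. The reaction energies in electronic energy are -83.6 kcal/mol (the methyl member) and -77.8 kcal/mol (the vinyl member); the two differ by 5.8 kcal/mol, with the methyl member the lower. In the zero-point-corrected energy the methyl member shows a reaction energy of -78.1 kcal/mol, the vinyl member one of -72.8 kcal/mol; the difference comes to 5.3 kcal/mol, and the lower value belongs to the methyl member. On paper, the vinyl member's reaction forwards and the methyl member's backwards add up to an exchange, whose energy is the vinyl member's reaction energy less the methyl member's. As the kind of energy changes, the methyl member's reaction energy shifts by +5.5 kcal/mol, the vinyl member's by +5.0 kcal/mol; the difference reads +5.8 kcal/mol in electronic energy and +5.3 kcal/mol in the zero-point-corrected energy and so changes by 0.5 kcal/mol. The count for this class covers 545 pairs built from 374 reactions: by size, reaction energies shift by 4.8 kcal/mol in the median and differences change by 0.3 kcal/mol; eight in ten differences change by no more than 0.7 kcal/mol; of 468 pairs with a lower member in electronic energy, that member is still the lower in the zero-point-corrected energy in 458, the other one in none, and the call is too close in 10; this pair is part of that count. For a pair of the class that was not counted, estimate the difference in the zero-point-corrected energy by the one in electronic energy; eight times out of ten the two lie within 0.7 kcal/mol; of the 468 ranked pairs the ranking survives in 458; single reaction energies are shifted at least twice as much, 4.8 kcal/mol against 0.3 kcal/mol in the median; what is measured is the change of the kind of energy, not the error of the harmonic treatment. In this pair the difference changes by 0.5 kcal/mol, within the rule's 0.7 kcal/mol; and the methyl member keeps the lower reaction energy from electronic energy to the zero-point-corrected energy.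

How often such an estimate holds was counted on some computed cases of the class; for further cases it may hold less often.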